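Let us put the first partner on the board: `COC[N@@H+:7](C)[BH3-:1]`. N7 carries a methyl group, a methoxymethyl group and H7, and it is bonded to B1, which carries H1 and two further hydrogens. The second amine-borane, `C[N@H+:7](c1cccc(Cl)c1)[BH3-:1]`, has a 3-chlorophenyl group in place of the methoxymethyl group, and everything else stays as it was. The other partner is `C[CH:6]=[O:8]`, with a methyl group and a hydrogen on C6 and a double bond from C6 to O8.

The whole step, for the methoxymethyl member, is drawn as `COC[N@@H+:7](C)[BH3-:1].C[CH:6]=[O:8]>>COC[N:7](C)[BH2:1].C[CH2:6][OH:8]`. Two bonds form, H7-O8 and H1-C6, and two break, H7-N7 and B1-H1, while C6-O8 drops to a single bond. We notice where the varied group stands. It sits on N7, the atom at which H7-N7 breaks, and one bond away from B1, where B1-H1 breaks.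

What should a change at N7 do? The forecaster reasoned that the decisive part would be the hydride delivery from boron. It reasoned that the 3-chlorophenyl group would pull the nitrogen lone pair into the ring and leave the hydrogens on boron less hydridic. It thought the same pull would make H7 more acidic, but that the hydride half would be the more demanding one. The forecaster expected the methoxymethyl group to leave the lone pair available to boron. It concluded that the methoxymethyl member would have the lower barrier, and that the two halves would partly cancel in the gap.

Unless something else is named, an energy here is an electronic energy at ωB97M-V/def2-TZVP on geometries from B3LYP-D3(BJ)/def2-SVP in the gas phase and a barrier is counted from the separated molecules. The blind forecast that the methoxymethyl member would have the lower barrier does not hold: the barrier in electronic energy above the separated molecules at ωB97M-V/def2-TZVP//B3LYP-D3(BJ)/def2-SVP in the gas phase for the 3-chlorophenyl member, 5.6 kcal/mol, is lower than that for the methoxymethyl member, 6.9 kcal/mol. On the size of the gap, the blind forecast of 2.0 kcal/mol for the gap by which the methoxymethyl member would lie below the other, both barriers taken in electronic energy above the separated molecules at ωB97M-V/def2-TZVP//B3LYP-D3(BJ)/def2-SVP in the gas phase, came out 3.3 kcal/mol too large. Setting the two members side by side, we find that the barrier in electronic energy above the separated molecules at ωB97M-V/def2-TZVP//B3LYP-D3(BJ)/def2-SVP in the gas phase of the methoxymethyl member lies 1.3 kcal/mol above that of the 3-chlorophenyl member.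

Now we go to each transition state and read its bonds one at a time. By bond order is meant the Wiberg bond order in the IAO basis, by charge the IAO charge, at B3LYP-D3(BJ)/def2-SVP. The varied group stands on N7. We begin with the hydrogen that leaves that atom, looking at H7-N7 and H7-O8. H7-O8 and H7-N7 are about equally far along at the transition state of the methoxymethyl member, and H7-O8 and H7-N7 are about equally far along at the transition state of the 3-chlorophenyl member.

We turn to the hydrogen on boron, one bond away from the group. At the transition state of the methoxymethyl member, B1-H1 and H1-C6 are about equally far along, and at the transition state of the 3-chlorophenyl member, B1-H1 and H1-C6 are about equally far along.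

Next we set the boron bond against the bond at N7. At the transition state of the methoxymethyl member, B1-H1 is further along than H7-N7, and at the transition state of the 3-chlorophenyl member, H7-N7 is less advanced than B1-H1.

The two forming bonds come next. At the transition state of the methoxymethyl member, H1-C6 is further along than H7-O8, and at the transition state of the 3-chlorophenyl member, H1-C6 is further along than H7-O8.

Between the members we compare the progress of each bond and the charges on the reacting atoms. The two members are about the same in the share of its change in bond order that H7-O8 has made, the share of its change in bond order that H1-C6 has made, the share of its change in bond order that H7-N7 has made, the share of its change in bond order that B1-H1 has made, the charge on H7, the charge on N7, the charge on B1, the charge on H1, the charge on C6 and the charge on O8, all at the transition state. The transition state is early in both members.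

That leaves the end of the step, where `BN(C)COC` or `BN(C)c1cccc(Cl)c1` stands beside `CCO`. For these two outcomes, the reaction energy in electronic energy between the separate, relaxed molecules of the two sides at ωB97M-V/def2-TZVP//B3LYP-D3(BJ)/def2-SVP in the gas phase for the 3-chlorophenyl member, -22.5 kcal/mol, is lower than that for the methoxymethyl member, -20.5 kcal/mol. We close with a second pair of barriers: the barrier in electronic energy above the separated molecules at B3LYP-D3(BJ)/def2-SVP in the gas phase for the methoxymethyl member, -0.7 kcal/mol, is higher than that for the 3-chlorophenyl member, -1.9 kcal/mol.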